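`COC(=O)[C:1]1=[C:2](Br)[N:8](C)[C:5](=[O:4])[C:9]1=[O:7]>>COC(=O)[C:1](/[C:2](Br)=[N:8]/C)=[C:9]=[O:7].[C-:5]#[O+:4]`

`COC(=O)[C:1]1=[C:2](C(F)(F)F)[N:8](C)[C:5](=[O:4])[C:9]1=O>>COC(=O)[C:1](/[C:2](C(F)(F)F)=[N:8]/C)=[C:9]=O.[C-:5]#[O+:4]`

The pair shown is made of two reactions of a single class: from left to right as drawn, a loss of carbon monoxide from a pyrrole-2,3-dione to an imidoylketene each time.

Same in the bromo member and the trifluoromethyl member: the left-hand side is one molecule, built on a five-membered ring of C1, C2, N8, C5 and C9, and the right-hand side is two molecules, an open-chain imidoylketene and carbon monoxide. The bond changes are alike in both, so one account covers the pair. On the left, C5 and C9 are neighbouring ring carbonyl carbons, and N8 is bonded to C5. Two bonds break: N8-C5 and C5-C9. C5 and O4 make up the carbon monoxide on the right, and the ring is gone. N8, C2, C1 and C9 now form a chain, with C9 as the ketene carbon bonded to C1.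

Every bond on the right joins two atoms already bonded on the left. N8-C2 rises to a double bond, and so does C9-C1. C5-O4 is drawn double on the left and triple on the right. C1-C2, the ring double bond, drops to a single bond.

The one group changed is the one on C2: a bromine atom in the bromo member, a trifluoromethyl group in the trifluoromethyl member. It stays on C2 on both sides. That puts it directly on an atom whose bonds change, through N8-C2 and C1-C2. C2 is also next to N8, one end of the broken N8-C5 bond, while C5 and C9 are each two bonds from C2 on the left.

A difference of 1.0 kcal/mol or less is too close to call; above that, the lower reaction energy is the more negative or less positive one; the four reaction energies are computed at B3LYP-D3(BJ)/def2-SVP for the gas phase; the same structures, optimised at B3LYP-D3(BJ)/def2-SVP, are used for both kinds of energy, and the harmonic frequencies come from that level; for both members the reaction energy is taken between the separate, relaxed molecules of the two sides, right-hand side less left-hand side; a molecule's zero-point-corrected energy takes in, beside the electronic energy, the energy that its harmonic vibrations keep at absolute zero.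

In electronic energy the reaction energy of the bromo member is 30.8 kcal/mol and that of the trifluoromethyl member 35.2 kcal/mol; the two differ by 4.4 kcal/mol, with the bromo member the lower.

In the zero-point-corrected energy, 26.0 kcal/mol is computed as the reaction energy of the bromo member, 30.6 kcal/mol as that of the trifluoromethyl member, so that the bromo member lies 4.6 kcal/mol lower.

Subtracting the bromo member's reaction energy from the trifluoromethyl member's gives the energy of a formal exchange: the trifluoromethyl member's reaction forwards, the bromo member's backwards.

The shifts from electronic energy to the zero-point-corrected energy are -4.8 kcal/mol (the bromo member) and -4.6 kcal/mol (the trifluoromethyl member): the difference goes from +4.4 kcal/mol to +4.6 kcal/mol, a change of 0.2 kcal/mol.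

From 139 reactions of this class 202 pairs were formed and counted: this change of the kind of energy shifts a reaction energy by 4.8 kcal/mol and the difference within a pair by 0.1 kcal/mol, median sizes; in eight pairs out of ten the difference changes by at most 0.2 kcal/mol; of 150 pairs with a lower member in electronic energy, that member is still the lower in the zero-point-corrected energy in 149, the other one in none, and the call is too close in 1; that count includes this pair.

In the case of one more pair from this class, the difference in the zero-point-corrected energy can be put equal to the one in electronic energy, a rule that is off by 0.2 kcal/mol or less eight times out of ten; in 149 of the 150 ranked pairs the lower member stays the same; one reaction energy alone shifts by 4.8 kcal/mol in the median, at least double the 0.1 kcal/mol of a difference; whether the harmonic treatment is right in itself, these counts do not say.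

In this pair the difference changes by 0.2 kcal/mol, within the rule's 0.2 kcal/mol; the ranking is the same both times: the bromo member lies lower in electronic energy and in the zero-point-corrected energy.

How often such an estimate holds was counted on some computed cases of the class; for further cases it may hold less often.

The electronic reaction energies are better taken from ωB97M-V/def2-TZVP, which on the same geometries gives +23.3 kcal/mol for the bromo member and +24.4 kcal/mol for the trifluoromethyl member.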